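`O=[N+]([O-])c1ccc([N+:6]([CH-:7][CH:8]=[CH2:2])=[CH2:5])cc1`

The bonds at stake are C5-C2, C7-C8, N6-C5 and C8-C2, in this reaction: `O=[N+]([O-])c1ccc([N+:6]([CH-:7][CH:8]=[CH2:2])=[CH2:5])cc1>>O=[N+]([O-])c1ccc([N:6]2[CH:7]=[CH:8][CH2:2][CH2:5]2)cc1`. The step drawn here, read from left to right, is a 1,5-electrocyclisation of a C-vinyl azomethine ylide.

What does the reactant hold? Its reacting atoms form an open chain of five: C5, N6, C7, C8 and C2. N6 bears the formal positive charge and has three neighbours: C5 through a double bond, C7 through a single bond, and a benzene ring through a single bond. C7 bears the formal negative charge and one hydrogen. C8 bears one hydrogen and is joined to C2 by a double bond.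

What sits at the reacting atoms? C5 and C2 are the two ends of the chain, and each is a methylene end with two hydrogens. The one substituent on the chain is the benzene ring on N6, which carries a nitro group in the para position. No bond of that ring or of the nitro group changes as drawn.

Which bonds change, and how? The two methylene ends are joined: C5-C2 forms, and it is the one new bond of the step. No drawn bond breaks. The other three bonds change their order: N6-C5 drops to a single bond, C8-C2 drops to a single bond, and C7-C8 rises to a double bond.

What is new in the product? A five-membered ring now stands, closed by the new bond and holding one double bond, between C7 and C8. N6 and C7 bear no formal charge, and N6 is a ring nitrogen that keeps its benzene ring.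

The geometries come from B3LYP-D3(BJ)/def2-SVP; the barriers, electronic energies in the gas phase, count from the reactant at its lowest located minimum. -1.0 kcal/mol: by so much this step's barrier moves from B3LYP/def2-SVP, 9.0 kcal/mol, to B3LYP-D3(BJ)/def2-SVP, 8.0 kcal/mol. Over 93 steps of the class, computed alike, that change has a median of -0.5 kcal/mol; its middle eight tenths run from -1.0 kcal/mol to +0.1 kcal/mol: this step lies at the lower edge of that span. Between B3LYP/def2-SVP and B3LYP-D3(BJ)/def2-SVP the class's median move is small, -0.5 kcal/mol: on a next step of this class computed alike it is the allowance that counts: 0.6 kcal/mol around the barrier at B3LYP/def2-SVP with the median added, as in eight of ten or more of these steps. This step's own sum, 8.5 kcal/mol, misses its barrier at B3LYP-D3(BJ)/def2-SVP by 0.5 kcal/mol: within the allowance; without the median added the miss is 1.0 kcal/mol; this step is itself among the 93 steps counted.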